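What sits at the reacting atoms of `CC[N+:3](=[CH2:6])[O-:2].C[C:5](CO)=[CH2:1]>>CC[N:3]1[CH2:6][C@@:5](C)(CO)[CH2:1][O:2]1`? The first molecule, `CC[N+:3](=[CH2:6])[O-:2]`, has an ethyl group and the positive formal charge on its nitrogen, N3. O2, bonded to N3, bears the negative formal charge, and C6, double-bonded to N3, is a methylene end with two hydrogens. The second molecule, `C[C:5](CO)=[CH2:1]`, is an alkene with its own methylene end, C1, double-bonded to C5. C5 bears a methyl group and a hydroxymethyl group.

The step drawn here, read from left to right, is a 1,3-dipolar cycloaddition of a nitrone to an alkene.

Which bonds are new on the product side, and which are gone? Two bonds form: C6-C5 and O2-C1. The drawn structures show none that breaks. The C6-N3 double bond drops to a single bond. The C5-C1 double bond drops to a single bond.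

What does the product look like? `CC[N:3]1[CH2:6][C@@:5](C)(CO)[CH2:1][O:2]1` is a neutral molecule with a saturated ring of five atoms: N3, C6, C5, C1 and O2. C6 and C1 are the ring's two methylene groups, with C5 between them. C5 is drawn with a defined configuration.

A reaction energy is the difference between the separate, relaxed molecules of the two sides; both levels are run on one set of geometries, from B3LYP-D3(BJ)/def2-SVP; all energies are electronic energies in the gas phase. This step's reaction energy reads -31.9 kcal/mol at B3LYP-D3(BJ)/def2-SVP and -23.2 kcal/mol at B3LYP-D3(BJ)/def2-TZVP; the shift is +8.7 kcal/mol. In this class, with 482 steps counted, the median shift is +7.3 kcal/mol, with eight of ten between +6.2 kcal/mol and +8.4 kcal/mol; among those counted, this step lies over that span. As to a further step of the class, the class's rule gives its reaction energy at B3LYP-D3(BJ)/def2-TZVP as the one at B3LYP-D3(BJ)/def2-SVP plus 7.3 kcal/mol, give or take 1.1 kcal/mol (how far the span above reaches from its median); the margin is on the shift between the two levels alone, not on how accurate either level is. For this step the rule yields -31.9 kcal/mol plus 7.3 kcal/mol, that is -24.6 kcal/mol; at B3LYP-D3(BJ)/def2-TZVP the calculation gives -23.2 kcal/mol, 1.4 kcal/mol away, outside the margin. On the same geometries the more reliable ωB97M-V/def2-TZVP gives this step a reaction energy of -33.9 kcal/mol.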